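Notes on one saddle point, so I stop quoting "the barrier" loosely: `C1CC[CH:7]=[N+:5]([O-:8])C1.C/[CH:2]=[CH:4]\CC#N>>C[C@H:2]1[C@@H:7]2CCCC[N:5]2[O:8][C@H:4]1CC#N`.

C7-C2 and O8-C4 are the two bonds to make. C7-N5 drops to a single bond, and C2-C4 drops to a single bond. As drawn, from left to right, this step is a 1,3-dipolar cycloaddition of a nitrone to an alkene.

Reading the drawing: C7 is the ring carbon double-bonded to N5, O8 sits on N5 and carries the negative formal charge, and N5 carries the positive one. On the alkene, C2 bears the methyl group and C4 bears a methylene with the cyano group on it. So C7 ends up bonded to C2, O8 ends up bonded to C4, and the product `C[C@@H:2]1[C@H:4](CC#N)[O:8][N:5]2CCCC[C@@H:7]12` has a new ring sharing C7-N5 with the old one. The transition state for this path is the exo one, with methyl as the reference group.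

Two open questions for this saddle point. How high is it? How far does that number move when the same structures go to another level?

Convention, stated once: the level is ωB97M-V/def2-TZVP//B3LYP-D3(BJ)/def2-SVP in the gas phase, the energies are given in electronic energy and a barrier is counted from the separated molecules, unless something else is named. The exo saddle point has a barrier of 7.2 kcal/mol above the separated molecules, in electronic energy at ωB97M-V/def2-TZVP//B3LYP-D3(BJ)/def2-SVP in the gas phase.

Now the structures stay fixed and the level is the one thing I change. Level after level on the same structures (the saddle point and the minima on both sides, from B3LYP-D3(BJ)/def2-SVP), the barrier in electronic energy above the separated molecules in the gas phase reads 2.1 kcal/mol at B3LYP-D3(BJ)/def2-SVP, 7.7 kcal/mol at B3LYP-D3(BJ)/def2-TZVP, 4.2 kcal/mol at ωB97X-D/def2-SVP, 9.3 kcal/mol at ωB97X-D/def2-TZVP and 7.2 kcal/mol at ωB97M-V/def2-TZVP.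

Each level also deserves its own line, set against the level that produced the geometries. For my notes, set against B3LYP-D3(BJ)/def2-SVP, B3LYP-D3(BJ)/def2-TZVP//B3LYP-D3(BJ)/def2-SVP raises the barrier, counted from the separated molecules, by 5.6 kcal/mol; both barriers are in electronic energy in the gas phase. Next, set against B3LYP-D3(BJ)/def2-SVP, ωB97X-D/def2-SVP//B3LYP-D3(BJ)/def2-SVP raises the barrier, counted from the separated molecules, by 2.1 kcal/mol; both barriers are in electronic energy in the gas phase. And for the third comparison, set against B3LYP-D3(BJ)/def2-SVP, ωB97X-D/def2-TZVP//B3LYP-D3(BJ)/def2-SVP raises the barrier, counted from the separated molecules, by 7.2 kcal/mol; both barriers are in electronic energy in the gas phase.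

Where does the step lead? The step shows a reaction energy that comes to -20.5 kcal/mol between the minima at the two ends of the path, in electronic energy at B3LYP-D3(BJ)/def2-SVP in the gas phase. It also shows a reaction energy that comes to -27.0 kcal/mol between the minima at the two ends of the path, in electronic energy at ωB97M-V/def2-TZVP//B3LYP-D3(BJ)/def2-SVP in the gas phase.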